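Which bonds have to be made and broken in `C[C:6]1(C)[CH:7]=[CH:4][CH:5]=[C:1](C(F)F)[S:3]1>>C[C:6](C)=[CH:7]/[CH:4]=[CH:5]\[C:1](C(F)F)=[S:3]`? S3-C6 is the one bond that breaks, and no new bond forms.

As drawn, from left to right, this step is a six-electron ring opening of a 2H-thiopyran, in which the bond from sulfur to the saturated ring carbon breaks, to an open-chain thiocarbonyl compound with a cis middle double bond.

What is the reactant? It is a six-membered ring of S3, C1, C5, C4, C7 and C6, with sulfur joining C1 to C6. C6 is the saturated carbon and carries two methyl groups. C1 carries a difluoromethyl group. The ring's two double bonds are C5-C1 and C7-C4. C4, C5 and C7 each bear one hydrogen.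

What is new in the product? S3-C1 rises to a double bond, leaving S3 as a terminal thiocarbonyl sulfur on C1. C5-C1 drops to a single bond and C4-C5 rises to a double bond. C7-C4 drops to a single bond and C6-C7 rises to a double bond, and C6 now bears its methyl groups at the end of an open chain.

Barriers from the reactant at its lowest located minimum, in electronic energy, in the gas phase, on geometries optimised at B3LYP-D3(BJ)/def2-SVP.

The barrier of this step: 23.0 kcal/mol at B3LYP-D3(BJ)/def2-SVP; 23.3 kcal/mol at B3LYP-D3(BJ)/def2-TZVP; the move, +0.3 kcal/mol.

In its class the 290 steps computed alike have a median move of +0.3 kcal/mol; the middle eight tenths reach from +0.1 kcal/mol to +0.7 kcal/mol: this step lies inside that span.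

Little comes from the class's median move, +0.3 kcal/mol, so look to the allowance; take the barrier at B3LYP-D3(BJ)/def2-SVP of a next step computed alike and add the median of its class; the barrier at B3LYP-D3(BJ)/def2-TZVP should lie within 0.4 kcal/mol of that: of the steps counted, eight of ten or more bear that out.

Taken as it is, this step's barrier at B3LYP-D3(BJ)/def2-SVP misses the one at B3LYP-D3(BJ)/def2-TZVP by 0.3 kcal/mol; the sum comes to 23.3 kcal/mol with the median, 0.0 kcal/mol away: within the allowance.

This step is one of the 290 steps counted. With the geometries unchanged, a better level, ωB97M-V/def2-TZVP, gives this step a barrier of 31.2 kcal/mol.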